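In `FC(F)(F)[C:9]#[CH:6].C1CO[BH:5]O1>>FC(F)(F)/[CH:9]=[CH:6]/[B:5]1OCCO1`, the bonds to be made are C6-B5 and C9-H5, and the bond to be broken is B5-H5. As drawn, from left to right, this step is a hydroboration of an alkyne by a free monomeric borane, boron and hydrogen adding to one side over four centres. The alkyne `[CH:6]#[C:9]C(F)(F)F` is terminal: C6 carries one hydrogen, and C9 carries the trifluoromethyl group. The borane `[BH:5]1OCCO1` is a five-membered ring of boron, two oxygens and two methylene carbons; B5 lies between the two oxygens and carries H5 as its one substituent outside the ring. Boron goes to the terminal carbon, C6, and H5 goes to C9, the carbon that carries the trifluoromethyl group. C6-C9 is a triple bond in the alkyne and a double bond in the product `FC(F)(F)/[CH:9]=[CH:6]/[B:5]1OCCO1`. In that product, C6 bears B5 and one hydrogen, C9 bears the former H5 and the trifluoromethyl group, and B5 bears carbon in place of hydrogen. The trifluoromethyl group and the boron ring stand on opposite sides of the new double bond. Gas phase, electronic energies, barriers from the separated molecules; the geometries come from B3LYP-D3(BJ)/def2-SVP. -4.7 kcal/mol: by so much this step's barrier moves from B3LYP/def2-SVP, 38.4 kcal/mol, to B3LYP-D3(BJ)/def2-SVP, 33.7 kcal/mol. In its class the 126 steps computed alike have a median move of -6.3 kcal/mol; eight of ten moves range from -8.4 kcal/mol to -5.3 kcal/mol: this step lies over the upper end of that span. The barrier at B3LYP-D3(BJ)/def2-SVP of a next step computed alike is estimated by its barrier at B3LYP/def2-SVP with the class's median added, give or take 2.1 kcal/mol: no fewer than eight of ten counted steps lay within the allowance. Before anything is added, this step's two barriers stand 4.7 kcal/mol apart; with the median added the sum reads 32.1 kcal/mol and misses by 1.6 kcal/mol: within the allowance; that allowance is the span's longer side from the median: a step can lie beyond the end nearer the median and within the allowance. The 126 steps counted include this step.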